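`CC(C)/[CH:1]=[S+:6]/[O-:8].C[C:5]#[C:9]Br`

Question: what does exchanging the isopropyl group on C1 for a cyanomethyl group do to the barrier of the ring closure of `CC(C)/[CH:1]=[S+:6]/[O-:8]` and its partner `N#CC/C=[S+]/[O-]` with `C[C:5]#[C:9]Br`?

Answer: as drawn, C1 is double-bonded to S6, which carries O8, and C1 bears one hydrogen and the varied group. In the alkyne, C9 bears the bromine and C5 the methyl group. Two bonds form, C1-C9 and O8-C5, so a ring of five atoms closes, and C1-S6 drops to a single bond and C5-C9 to a double bond. The varied group therefore sits directly on an atom that gains a bond.

The forecaster reasoned that the cyanomethyl group would withdraw weakly through its methylene and would slightly weaken the push of C1 toward the alkyne. It expected the isopropyl group to donate mildly and to help C1-C9 form. The branched isopropyl group would have to turn toward the incoming alkyne, and the bromine on C9 would face it. The slim cyanomethyl group should point away from the forming bonds. The forecaster judged that this penalty should slightly outweigh the electronic help. The forecaster concluded that the cyanomethyl member would have the lower barrier, and it guessed a figure for the gap.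

The level is ωB97M-V/def2-TZVP//B3LYP-D3(BJ)/def2-SVP in the gas phase and the energies are given in electronic energy, unless something else is named; a barrier is counted from the separated molecules. Across the pair, the barrier in electronic energy above the separated molecules at ωB97M-V/def2-TZVP//B3LYP-D3(BJ)/def2-SVP in the gas phase of the cyanomethyl member lies 1.3 kcal/mol below that of the isopropyl member. The blind forecast that the cyanomethyl member would have the lower barrier holds: the barrier in electronic energy above the separated molecules at ωB97M-V/def2-TZVP//B3LYP-D3(BJ)/def2-SVP in the gas phase for the cyanomethyl member, 18.8 kcal/mol, is lower than that for the isopropyl member, 20.1 kcal/mol. On the size of the gap, the blind forecast of 1.2 kcal/mol for the gap by which the cyanomethyl member would lie below the other, both barriers taken in electronic energy above the separated molecules at ωB97M-V/def2-TZVP//B3LYP-D3(BJ)/def2-SVP in the gas phase, came out 0.1 kcal/mol too small, which counts as a hit.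

Next come the two transition states, with C1-C9 as the bond at the varied carbon and O8-C5 as the other new bond. Bond orders are Wiberg bond orders in the IAO basis, at B3LYP-D3(BJ)/def2-SVP. The two members are about the same in the mean share of their change in bond order that the two forming bonds have made, the share of its change in bond order that C1-C9 has made, the share of its change in bond order that O8-C5 has made and the synchronicity, all at the transition state. On the place along the path, the transition state is early in both members.

The step ends in the ring product `CC1=C(Br)[C@H](C(C)C)SO1` for the isopropyl member and `CC1=C(Br)[C@H](CC#N)SO1` for the cyanomethyl member. The reaction energy in electronic energy between the separate, relaxed molecules of the two sides at ωB97M-V/def2-TZVP//B3LYP-D3(BJ)/def2-SVP in the gas phase for the isopropyl member, -59.8 kcal/mol, is higher than that for the cyanomethyl member, -62.0 kcal/mol. With the geometry method alone, the barrier in electronic energy above the separated molecules at B3LYP-D3(BJ)/def2-SVP in the gas phase for the isopropyl member, 9.5 kcal/mol, is higher than that for the cyanomethyl member, 8.3 kcal/mol.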